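`C[C@H]([C:6](=O)[O-:2])Oc1cc(ccc1)Sc1nc2cc(ccc2cc1)Cl.[CH3:9][Cl:5]`

We have two bonds to look at, O2-C9 and C9-Cl5, and here is the reaction as drawn: `C[C@H]([C:6](=O)[O-:2])Oc1cc(ccc1)Sc1nc2cc(ccc2cc1)Cl.[CH3:9][Cl:5]>>c1cc(Sc2cccc(O[C@H](C)[C:6](=O)[O:2][CH3:9])c2)nc2cc(Cl)ccc12.[Cl-:5]`. O2 is a carboxylate oxygen of the substrate and bears a formal negative charge, C9 is the methyl carbon of the chloromethane, and Cl5 is its chlorine. On the right O2-C9 is a new bond, C9-Cl5 is lost, and Cl5 stands alone as chloride. In kind, the step is a halide displacement at carbon by a carboxylate.

Now let us ask what we mean when we say "the barrier" of this step. How high does the saddle point stand? What happens to that height when we change the kind of energy? And what happens when we move the zero of the count?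

We fix the convention here: the scale is gas-phase electronic energy, from the isolated molecules, unless noted. The neural network potential OrbMol v2 provided both geometries and energies. The calculation gives this step a barrier of 4.4 kcal/mol above the separated molecules, in electronic energy. The barrier belongs to one initial conformer.

That number is bare electronic energy. Our next kind of energy is free energy, with the low modes treated after Grimme. In that treatment each vibration's entropy lies between that of a harmonic oscillator and that of a free rotor, the softer the vibration the closer to the rotor, while zero-point energy and enthalpy stay harmonic. On the scale of free energy (298 K and 1 atm, Grimme's treatment of low modes), the barrier counted from the separate molecules stands 12.4 kcal/mol higher than in electronic energy. On the board the step now has a barrier of 16.8 kcal/mol above the isolated molecules, in free energy.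

Now we move the zero. Up to now we have counted from the separated molecules, and the other zero is the minimum that the two partners form together. Back in electronic energy, counting from the complex of the two partners instead of the separated molecules puts 11.1 kcal/mol on the electronic barrier. The same saddle point carries a barrier of 15.5 kcal/mol above the partners' complex, in electronic energy. Returning to free energy, we write down a barrier of 16.5 kcal/mol above the two partners' complex, in free energy. The potential was fitted to ωB97M-V in def2-TZVPD.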